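`c1ccc(O[C:10]([CH:9]=[C:3]=[O:4])=[O:6])cc1.COC[CH:7]=[O:8]>>COC[C@@H:7]1[O:6][C:10](Oc2ccccc2)=[CH:9][C:3](=[O:4])[O:8]1`

`c1ccc(O[C:10]([CH:9]=[C:3]=[O:4])=[O:6])cc1.FC(F)(F)[CH:7]=[O:8]>>FC(F)(F)[C@@H:7]1[O:6][C:10](Oc2ccccc2)=[CH:9][C:3](=[O:4])[O:8]1`

One class holds both reactions shown: taken from left to right as drawn, either one is a [4+2] cycloaddition of an alpha-oxoketene with a carbonyl compound to a 1,3-dioxin-4-one.

Both the methoxymethyl member and the trifluoromethyl member have the same alpha-oxoketene on the left-hand side: a phenyl ester in which C10 carries the carbonyl oxygen O6 and is joined to C9 of the ketene unit C9, C3, O4. Beside it stands an aldehyde, with C7 as its carbonyl carbon and O8 as its carbonyl oxygen. The right-hand side of each member is one molecule, built on a six-membered ring that holds two oxygen atoms separated by one carbon. The ring runs from C7 through O6, C10, C9, C3 and O8 back to C7, with O4 on C3 and the phenoxy group on C10. Two bonds are new on the right-hand side: O6-C7 and C3-O8. C10-C9 rises to a double bond, while O6-C10, C9-C3 and C7-O8 each drop to a single bond; no pair of atoms bonded on the left-hand side is separated on the right-hand side. The one group changed is the substituent on C7: a methoxymethyl group in the methoxymethyl member, a trifluoromethyl group in the trifluoromethyl member. On the left-hand side it is bonded to C7 as the carbonyl carbon of the aldehyde; on the right-hand side it is bonded to C7 as the ring carbon between O6 and O8, and so on each side it stands directly on an atom whose bonds change.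

A reaction energy is, for both members, the difference between the separate, relaxed molecules of the two sides, left-hand side subtracted from right-hand side; neither the kind of energy nor the medium changes: each number is an electronic reaction energy in the gas phase; reaction energies are ranked with their signs, the more negative being the lower, and not ranked at 1.0 kcal/mol or less apart; reactants and products keep the structures optimised at B3LYP-D3(BJ)/def2-SVP, at whichever level their energy is computed. The reaction energies at B3LYP-D3(BJ)/def2-SVP are -23.9 kcal/mol (the methoxymethyl member) and -24.5 kcal/mol (the trifluoromethyl member); with a difference of 0.6 kcal/mol no lower member is named. The methoxymethyl member has a reaction energy of -23.0 kcal/mol at ωB97M-V/def2-TZVP, the trifluoromethyl member one of -21.7 kcal/mol; the two differ by 1.3 kcal/mol, with the methoxymethyl member the lower. The trifluoromethyl member's reaction energy less the methoxymethyl member's equals the energy of an exchange on paper, in which the trifluoromethyl member's reaction runs forwards and the methoxymethyl member's backwards. On going from B3LYP-D3(BJ)/def2-SVP to ωB97M-V/def2-TZVP the reaction energy of the methoxymethyl member shifts by +0.9 kcal/mol, the one of the trifluoromethyl member by +2.8 kcal/mol; the difference reads -0.6 kcal/mol at B3LYP-D3(BJ)/def2-SVP and +1.3 kcal/mol at ωB97M-V/def2-TZVP and so changes by 1.9 kcal/mol. Within the class (824 counted pairs from 468 reactions), a pair's difference changes by a median of 0.6 kcal/mol, against 1.3 kcal/mol for a reaction energy alone, both as sizes; in eight pairs out of ten the change is 1.4 kcal/mol or less; a lower member can be named at B3LYP-D3(BJ)/def2-SVP in 551 pairs: at ωB97M-V/def2-TZVP the same member is lower in 472, the other in 1, and the call is too close in 78; the pairs counted for the class include this pair. On a further pair from this class, estimate the difference at ωB97M-V/def2-TZVP by the one at B3LYP-D3(BJ)/def2-SVP; eight times out of ten the two lie within 1.4 kcal/mol; the ranking is kept in 472 of 551 ranked pairs; for a single reaction energy the median shift is 1.3 kcal/mol: at least twice a difference's 0.6 kcal/mol; whether either level is right in itself, these counts do not say. In this pair the difference changes by 1.9 kcal/mol, outside the rule's 1.4 kcal/mol; no ranking can be given at B3LYP-D3(BJ)/def2-SVP; at ωB97M-V/def2-TZVP the methoxymethyl member is the lower.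

How often such an estimate holds was counted on some computed cases of the class; for further cases it may hold less often.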